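The problem as set concerns the fragmentation `C=[CH:3][CH2:6][C@H:4](N)[N:7](C)C>>N[CH:4]=[CH2:6].C=[CH:3][N:7](C)C`, in which the reactant `C=CC[C@H](N)N(C)C` gives the two products `C=CN` and `C=CN(C)C`. How high is the barrier above the reactant, and where does the transition state lie between the two sides? The answer is wanted in the following convention. The RGD1 data set gives the saddle point and the energies: electronic energies at B3LYP-D3/TZVP in the gas phase, each side as the set optimised it, each molecule on its own. Ours, on the set's geometries, are the bond orders (Wiberg, IAO basis) and the IAO charges, at B3LYP-D3(BJ)/def2-SVP. The set assigned the saddle point to this reaction with a trained classifier, and it reports no path followed from it at a DFT level.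

The solution begins with the drawn structures. In the reactant N7 is bonded to C4, which also bears the primary amino group, and C6 joins C4 to the vinylic carbon C3. In the products N7 is bonded to C3. The bond N7-C3 forms, C6-C3 breaks, C4-N7 breaks, and C4-C6 rises to a double bond. The reacting atoms C3, C6, C4 and N7 make up a ring of four atoms at the transition state.

What would one expect from the structures alone? The forecaster reasoned that four-centre exchanges of single bonds are electronically unfavourable and should carry very high barriers. It thought that the amino group on C4 could stabilise positive charge as C4-N7 stretches, so the barrier should lie toward the bottom of the usual range. The forecaster expected C4-N7 to be substantially broken at the transition state, because it thought an iminium-like cation would tolerate heterolysis. The forecaster judged that C6-C3 lacks such help, so it should be stretched clearly but to a lesser degree.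

For the height, the calculation gives a 70.7 kcal/mol barrier above the reactant. Against this, the blind forecast of 85.0 kcal/mol for the barrier lies 14.3 kcal/mol over the calculated value. The balance between the two sides is a 12.5 kcal/mol reaction energy. The way back has a reverse barrier above the separate products that comes to 58.2 kcal/mol.

The geometry of the four-atom ring is the next question. The optimised saddle point shows lengths of 1.57 Å for N7-C3 and 1.66 Å for C6-C3 and 2.06 Å for C4-N7 at the transition state. The forecast of 2.00 Å for C6-C3 is 0.34 Å longer than the calculated value. For the bond to nitrogen, the forecast of 2.30 Å for C4-N7 is 0.24 Å longer than the calculated value. In terms of bond orders, the bond order of C6-C3 at the transition state, 0.79, is larger than that of C4-N7, 0.38. On how far each breaking bond has come: C6-C3 has made 23% of its change in bond order at the transition state, and C4-N7 has made 62% of its change in bond order. For the new bond, N7-C3 has made 71% of its change in bond order. As to position, on average the three forming and breaking bonds stand at 52% of their change in bond order, and the saddle point is central.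

In short: a barrier of 70.7 kcal/mol above the reactant at B3LYP-D3/TZVP; a central transition state.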